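Which bonds have to be made, which change their order, and what does each reacting atom carry in the step `N#CC[C:6]#[N+:1][S-:3].CO/[CH:8]=[CH:5]/C=O>>CO[C@@H:8]1[C:6](CC#N)=[N:1][S:3][C@H:5]1C=O`? The step drawn here, read from left to right, is a 1,3-dipolar cycloaddition of a nitrile sulfide to an alkene.

Two bonds have to be made, C6-C8 and S3-C5. Two further bonds change their order: C6-N1 is drawn triple on the left and double on the right, and C8-C5 drops to a single bond. No bond breaks.

In the nitrile sulfide, C6 is triply bonded to N1, and N1 is bonded to S3. As drawn, N1 carries a formal positive charge and S3 a formal negative charge, so the molecule is neutral overall. C6 also carries a cyanomethyl group, a methylene carbon joined to a cyano group, and neither the methylene carbon nor the cyano group has a bond on the list of changes.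

In the alkene, C8 and C5 are the two carbons of the double bond, and each has one hydrogen. C8 carries a methoxy group and C5 a formyl group, and the drawing places these two groups trans across the double bond.

The product has a new five-membered ring of C6, N1, S3, C5 and C8, and it has no formal charges. C6 now carries the cyanomethyl group and a double bond to N1, and S3 stands between N1 and C5. C8 keeps its methoxy group and C5 its formyl group, and both carbons are drawn as stereocentres.

Gas phase, electronic energies, barriers from the separated molecules; the geometries come from B3LYP-D3(BJ)/def2-SVP. Between B3LYP/def2-SVP and B3LYP-D3(BJ)/def2-SVP this step's barrier moves by -9.7 kcal/mol: from 12.1 kcal/mol to 2.4 kcal/mol. In its class, 453 steps computed alike, the same change comes to -9.6 kcal/mol in the median and to between -11.5 kcal/mol and -7.5 kcal/mol in eight of ten: this step lies inside that span. What to allow for on a next step of this class computed alike: 2.1 kcal/mol around the barrier at B3LYP/def2-SVP with the class's median added, as in eight of ten or more of these steps. On this step itself 12.1 kcal/mol with the median added gives 2.5 kcal/mol, 0.1 kcal/mol from the 2.4 kcal/mol at B3LYP-D3(BJ)/def2-SVP: within that allowance.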